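The reaction as drawn is `CC(C)(C)[C:7]#[N+:2][N-:5]C.C[CH:9]=[CH2:8]>>CC(C)(C)[C:7]1=[N:2][N:5](C)[CH2:8][C@H:9]1C`. One reactant, `C[N-:5][N+:2]#[C:7]C(C)(C)C`, carries a tert-butyl group on its carbon end C7 and a methyl group on its nitrogen end N5, with N2 between them. The other reactant, `[CH2:8]=[CH:9]C`, has a methylene end C8 and a substituted end C9 that bears a methyl group. Two bonds form, C7-C9 and N5-C8, and a five-membered ring closes. In the methylseleno member the alkene is `[CH2:8]=[CH:9][Se]C`, with a methylseleno group on C9 and everything else unchanged. C9 gains a bond, so the varied group stands directly on a reacting atom, and the atom joining it, C7, carries the tert-butyl group.

From these structures the forecaster expected two effects to point the same way. It reasoned that the methylseleno group would project a further methyl toward the tert-butyl group as C7 and C9 approach, and that this should raise the barrier. The forecaster argued that a selenium lone pair would polarize the alkene and make C8 its nucleophilic end. Pairing C7 with C9 would then be the mismatched orientation, and that mismatch should weigh more on the methylseleno member than on the methyl member. Some relief might come from the polarizability of selenium, but the forecaster judged that it would offset only part of the penalty. The forecaster concluded that the methyl member would have the lower barrier, and it guessed a definite gap between the two.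

Energies are given in electronic energy at ωB97M-V/def2-TZVP//B3LYP-D3(BJ)/def2-SVP in the gas phase and a barrier is counted from the separated molecules, unless something else is named. The blind forecast that the methyl member would have the lower barrier does not hold: the barrier in electronic energy above the separated molecules at ωB97M-V/def2-TZVP//B3LYP-D3(BJ)/def2-SVP in the gas phase for the methyl member, 7.5 kcal/mol, is higher than that for the methylseleno member, 5.1 kcal/mol. On the size of the gap, the blind forecast of 2.0 kcal/mol for the gap by which the methyl member would lie below the other, both barriers taken in electronic energy above the separated molecules at ωB97M-V/def2-TZVP//B3LYP-D3(BJ)/def2-SVP in the gas phase, came out 4.4 kcal/mol too large. The barrier in electronic energy above the separated molecules at ωB97M-V/def2-TZVP//B3LYP-D3(BJ)/def2-SVP in the gas phase of the methylseleno member lies 2.4 kcal/mol below that of the methyl member.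

The transition states come next, with the varied group on C9 in view. The bond orders are of Wiberg's kind, in the IAO basis and the charges are IAO charges, at B3LYP-D3(BJ)/def2-SVP. The transition state is early in both members. The new bond at the changed atom is C7-C9, and the other new bond is N5-C8. C7-C9 and N5-C8 are about equally far along at the transition state of the methyl member, and at the transition state of the methylseleno member, N5-C8 and C7-C9 are about equally far along. Set side by side, the two members are about the same in the C7-C9 distance, the N5-C8 distance, the charge on C7, the charge on N5 and the charge on C8, all at the transition state.

At C9, the atom that carries the varied group, the charge on C9 at the transition state of the methyl member, -0.15 e, is more positive than that at the transition state of the methylseleno member, -0.29 e.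

The products are `C[C@@H]1CN(C)N=C1C(C)(C)C` and `C[Se][C@H]1CN(C)N=C1C(C)(C)C`, each with a five-membered ring. For the step as a whole, the reaction energy in electronic energy between the separate, relaxed molecules of the two sides at ωB97M-V/def2-TZVP//B3LYP-D3(BJ)/def2-SVP in the gas phase for the methyl member, -69.0 kcal/mol, is higher than that for the methylseleno member, -72.0 kcal/mol. Finally, the barrier in electronic energy above the separated molecules at B3LYP-D3(BJ)/def2-SVP in the gas phase for the methylseleno member, 1.1 kcal/mol, is lower than that for the methyl member, 3.8 kcal/mol.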